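`C[C:5](=O)[O:3]/[CH:1]=[CH:9]\[CH:2]=[N:4]\c1cccc(Cl)c1>>C[C:5](=O)[N:4](c1cccc(Cl)c1)/[CH:2]=[CH:9]\[CH:1]=[O:3]`

`C[C:5](=O)[O:3]/[CH:1]=[CH:9]\[CH:2]=[N:4]\c1ccoc1>>C[C:5](=O)[N:4](c1ccoc1)/[CH:2]=[CH:9]\[CH:1]=[O:3]`

One class holds both reactions shown: taken from left to right as drawn, either one is a 1,5-shift of an acyl group from oxygen to nitrogen.

One change separates the two drawings: the group on N4, a 3-chlorophenyl group in the 3-chlorophenyl member and a 3-furyl group in the 3-furyl member. The reacting atoms carry the same labels in both members.

Left-hand side: a three-carbon chain running C1, C9, C2. C1 bears O3, and O3 bears the acyl group through its carbon C5; C2 ends the chain at N4, which carries the varied group. Right-hand side: the acyl group stands on N4 through C5, and O3 stands on C1 as the oxygen of an aldehyde end.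

Bonds: N4-C5 forms, and O3-C5 breaks. Along the chain, C2-C9 rises to a double bond and C1-O3 rises to a double bond, while N4-C2 drops to a single bond and C9-C1 drops to a single bond.

Where the varied group sits: on each side it is bonded to N4 through a ring carbon, which puts it directly on an atom whose bonds change. Further off in the ring lie the chlorine of the 3-chlorophenyl group, on a ring carbon, and the ring oxygen of the 3-furyl group; a single ring carbon separates each of those positions from the ring carbon bonded to N4.

Neither the level nor the medium changes: each number is a reaction energy at B3LYP-D3(BJ)/def2-SVP in the gas phase; right-hand side less left-hand side, taken between the reactant and the product, each at its lowest located minimum: that is either member's reaction energy; the four numbers rest on the structures optimised at B3LYP-D3(BJ)/def2-SVP, on which the harmonic frequencies are computed at the same level; lower means more negative or less positive, and a lower member is named only where the two differ by more than 1.0 kcal/mol; each free energy is that of ideal gases at 1 atm and 298.15 K.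

The 3-chlorophenyl member has a reaction energy of -1.5 kcal/mol in electronic energy, the 3-furyl member one of -5.2 kcal/mol: the 3-furyl member is lower in reaction energy by 3.7 kcal/mol.

Taken in free energy, the reaction energy is -0.5 kcal/mol in the 3-chlorophenyl member's case and -4.0 kcal/mol in the 3-furyl member's; the two differ by 3.5 kcal/mol, with the 3-furyl member the lower.

On paper, the 3-furyl member's reaction forwards and the 3-chlorophenyl member's backwards add up to an exchange, whose energy is the 3-furyl member's reaction energy less the 3-chlorophenyl member's.

On going from electronic energy to free energy the reaction energy of the 3-chlorophenyl member shifts by +1.0 kcal/mol, the one of the 3-furyl member by +1.2 kcal/mol; with its sign, the difference is -3.7 kcal/mol before and -3.5 kcal/mol after the change, 0.2 kcal/mol apart.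

The count for this class covers 168 pairs built from 147 reactions: the median shift of a reaction energy is 1.5 kcal/mol in size, the median change of a difference 0.6 kcal/mol; eight in ten differences change by 1.1 kcal/mol or less; a lower member can be named in electronic energy in 107 pairs: in free energy the same member is lower in 98, the other in none, and the call is too close in 9; that count includes this pair.

In the case of one more pair from this class, estimate the difference in free energy by the one in electronic energy; eight times out of ten the two lie within 1.1 kcal/mol; of the 107 ranked pairs the ranking survives in 98; one reaction energy alone shifts by 1.5 kcal/mol in the median, at least double the 0.6 kcal/mol of a difference; the 1.1 kcal/mol reflects how the differences scatter, not how accurate the harmonic treatment is.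

This pair's own difference changes by 0.2 kcal/mol between the two settings, within the rule's 1.1 kcal/mol; in electronic energy as in free energy, the lower reaction energy belongs to the 3-furyl member.

How often such an estimate holds was counted on some computed cases of the class; for further cases it may hold less often.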